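Which bond forms here and which bond breaks? Read it off the step: `[Pd+:6](<-[OH:5][B-:3]([c:1]1cccs1)(O)O)(<-[P:4](c1ccccc1)(c1ccccc1)c1ccccc1)[c:2]1c(N2CCCC2)nc(c(C(N=C(N)N)=O)n1)N>>[Pd:6]([c:1]1sccc1)([c:2]1nc(c(N)nc1N1CCCC1)C(=O)N=C(N)N)(<-[P:4](c1ccccc1)(c1ccccc1)c1ccccc1)<-[OH:5][B:3](O)O`

C1 leaves B3 for Pd6. The step is a transmetalation from a bound boronate. Start with palladium, which carries a positive charge in the drawing. Pd6 is bonded to C2 of a pyrazine ring, and that ring also carries a pyrrolidine ring beside C2, an amino group and a carbonyl-linked guanidine. P4 belongs to triphenylphosphine. The remaining drawn link from Pd6 runs to O5, which bridges to B3. Now look at boron, which carries a negative charge. B3 holds the thiophene ring at C1, along with O5 and two hydroxyl groups. C1 already touches Pd6 at the start, though the drawing shows no bond between the two. In the end structure, B3 holds three oxygens and stays attached to Pd6 through O5. Both energies and geometries are those of a neural network potential named OrbMol v2.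

The forecaster saw only the drawing and took the start as already arranged around the metal, with the thienyl carbon loosely holding the site opposite P4. Little reorganisation seemed necessary, as no group had to leave and no rotation had to bring the carbon to palladium. The anionic boronate and its electron-rich ring made C1 a strong nucleophile, the ring's pi system could help the migration, and boron stood to become a neutral trigonal boric acid still held through O5. Against this, the forecaster weighed the phosphine opposite the forming bond, which was thought to weaken it, and a crowded metal. The amino and acylguanidine groups lay remote and were judged to act only electronically, making palladium slightly less electrophilic. The forecaster therefore called for a low barrier, a clearly downhill step and an early to central saddle point, with the forming bond still longer than its final length and the breaking bond partly stretched.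

What did the calculation find? Barriers count from the first minimum, in gas-phase electronic energy. The path passes through a saddle point 11.2 kcal/mol above the start. A single starting conformer stands behind the barrier. For the barrier the forecast stood at 9.0 kcal/mol, 2.2 kcal/mol too low. End minus start comes to -0.8 kcal/mol, and the two count as level. With this potential, the step is less downhill than the forecaster expected. The potential was built to copy ωB97M-V with def2-TZVPD.

How far has the carbon travelled toward the metal? At the saddle point Pd6-C1 is 2.14 Å; it is 2.35 Å before the step and 2.05 Å after the step. The guess for the forming bond at the transition state, 2.20 Å, was 0.06 Å too long. And how far has it left boron? C1-B3 runs from 1.66 Å before the step to 2.04 Å at the transition state. The forecast of 1.90 Å for the breaking bond at the transition state turned out 0.14 Å too short. How are the groups arranged around the metal? At the transition state C1 stands opposite P4, and O5 opposite C2. The angle Pd6-C1-B3 is 85° before the step and 78° in the transition state.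

Now turn to boron. The sum of the three oxygen-boron-oxygen angles at B3 goes from 330° before the step to 344° at the transition state and to 360° after the step. B3-O5 passes from 1.53 Å before the step to 1.46 Å at the saddle point and to 1.40 Å after the step. What happens to the aryl bond on the metal? Pd6-C2 passes from 1.97 Å before the step to 1.98 Å at the saddle point and to 1.97 Å after the step. The angle P4-Pd6-C1 goes from 176° at the saddle to 171° after the step. Just this one step of the cycle was computed.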